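The azide `[N-:8]=[N+:5]=[N:9]c1ccc(F)cc1` carries a fluorinated aryl ring on N9, and its other end is the bare terminal nitrogen N8. Each of the alkenes `[CH2:7]=[C:4](C)C(C)=O` and `[CH2:7]=[C:4](C)NC(C)=O` has a methyl group on C4 and a methylene end at C7. The one change is the other group on C4: an acetyl group in one member, an acetamido group in the other. C4 gains a bond in the reaction, and the change sits directly on that reacting atom. The acetyl member is drawn as `Fc1ccc([N:9]=[N+:5]=[N-:8])cc1.CC(=O)[C:4](C)=[CH2:7]>>CC(=O)[C@@:4]1(C)[N:8]=[N:5][N:9](c2ccc(F)cc2)[CH2:7]1`. N9-C7 forms and N8-C4 forms, and a five-membered ring of three nitrogens and two carbons closes.

The forecaster reasoned that the acetamido group would push its nitrogen lone pair into the double bond and make C7 the nucleophilic carbon. It expected the pairing of N8 with C4 and N9 with C7 to be the mismatched direction for such an alkene. For the acetyl group, the forecaster reasoned that the alkene would be electron poor and that the azide would act as the electron-rich partner. It expected the same pairing to be the matched one there. The forecaster concluded that the acetyl member would have the lower barrier and that the gap would be clear.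

The setting, unless another is named: electronic energy, ωB97M-V/def2-TZVP//B3LYP-D3(BJ)/def2-SVP, the gas phase, with a barrier measured from the complex of the two partners. The blind forecast that the acetyl member would have the lower barrier holds: the barrier in electronic energy above the complex of the two partners at ωB97M-V/def2-TZVP//B3LYP-D3(BJ)/def2-SVP in the gas phase for the acetyl member, 22.3 kcal/mol, is lower than that for the acetamido member, 27.1 kcal/mol. Turning to the size of the gap, the blind forecast of 4.0 kcal/mol for the gap by which the acetyl member would lie below the other, both barriers taken in electronic energy above the complex of the two partners at ωB97M-V/def2-TZVP//B3LYP-D3(BJ)/def2-SVP in the gas phase, came out 0.8 kcal/mol too small, which counts as a hit. With the group on C4 as the only change, the barrier in electronic energy above the complex of the two partners at ωB97M-V/def2-TZVP//B3LYP-D3(BJ)/def2-SVP in the gas phase of the acetamido member lies 4.8 kcal/mol above that of the acetyl member. On the geometry's own footing, the acetyl member has an 18.7 kcal/mol barrier in electronic energy above the complex of the two partners at B3LYP-D3(BJ)/def2-SVP in the gas phase for the acetyl member. The acetamido member has a 23.8 kcal/mol barrier in electronic energy above the complex of the two partners at B3LYP-D3(BJ)/def2-SVP in the gas phase for the acetamido member.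

In both members the reacting atoms form a ring of five atoms at the transition state. That of the acetyl member is s-cis, with the oxygen of the non-reacting carbonyl group on the same side of its bond to C4 as the double bond C7-C4. Bond orders are Wiberg bond orders in the IAO basis and charges are IAO charges, at B3LYP-D3(BJ)/def2-SVP. The transition state is early in both members, and the two members are about the same in the mean share of their change in bond order that the two forming bonds have made and the charge on N9, all at the transition state. The changed group stands on C4, and the charge on that atom is the next thing to read. In the calculation, the charge on C4 at the transition state of the acetamido member, 0.10 e, is more positive than that at the transition state of the acetyl member, -0.05 e. N8 is the atom that bonds to C4, and here the charge on N8 at the transition state of the acetyl member, -0.15 e, is more positive than that at the transition state of the acetamido member, -0.19 e. How evenly the two forming bonds change is the next question: the synchronicity at the transition state of the acetyl member, 0.90, is smaller than that at the transition state of the acetamido member, 0.98. At the far end of the path stands the closed ring, and the reaction energy in electronic energy between the minima at the two ends of the path at ωB97M-V/def2-TZVP//B3LYP-D3(BJ)/def2-SVP in the gas phase for the acetyl member, -25.4 kcal/mol, and that for the acetamido member, -24.5 kcal/mol, are about the same. The remaining atom is C7, the other end of the double bond, where the charge on C7 at the transition state of the acetyl member, -0.21 e, is more positive than that at the transition state of the acetamido member, -0.27 e. Does the charge on C7 go along with the barrier here?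

In this pair the lower barrier in electronic energy above the complex of the two partners at ωB97M-V/def2-TZVP//B3LYP-D3(BJ)/def2-SVP in the gas phase goes with the less negative charge on C7 at the transition state.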